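The bonds to make and break can be read straight off the drawing, `CN(C)[C:8](=[S:5])[O:2][CH2:6]/[CH:3]=[CH:4]/c1cc(F)cc(F)c1>>CN(C)[C:8]([S:5][C@H:4](c1cc(F)cc(F)c1)[CH:3]=[CH2:6])=[O:2]`: S5-C4 forms and O2-C6 breaks. The step drawn here, read from left to right, is a [3,3] rearrangement of an O-allylic thiono compound to the S-allylic thiolo compound, drawn as one step.

Walk round the atoms on the left side. O2 links C8 to the methylene carbon C6, and S5 is double-bonded to C8, which also carries the dimethylamino group. C6 is joined to C3, and C3 is double-bonded to C4, the carbon that bears the difluorophenyl ring. On the right side, sulfur is attached to C4 and oxygen has lost its link to C6. The double bonds have moved as well: S5-C8 drops to a single bond and C8-O2 rises to a double bond, while C3-C4 drops to a single bond and C6-C3 rises to a double bond. That leaves a terminal vinyl group on C4, and C4 is a stereocentre in the product as drawn. At the saddle point the reacting atoms form a ring of six atoms, in a chair.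

That saddle point and the minima on both sides were optimised at B3LYP-D3(BJ)/def2-SVP. The other two levels, M06-2X/6-31G(d) and PBE0-D3(BJ)/def2-SVP, are single points on those geometries. Anyone lifting a barrier from a paper has two plain questions here. How far does the number differ from level to level, and how high is the barrier at each one?

The setting, unless another is named: electronic energy, B3LYP-D3(BJ)/def2-SVP, the gas phase, with a barrier measured from the reactant at its lowest located minimum. Take the shifts to begin with. Set against B3LYP-D3(BJ)/def2-SVP, M06-2X/6-31G(d)//B3LYP-D3(BJ)/def2-SVP raises the barrier, counted from the reactant at its lowest located minimum, by 8.9 kcal/mol; both barriers are in electronic energy in the gas phase. Now the other single-point level. Set against B3LYP-D3(BJ)/def2-SVP, PBE0-D3(BJ)/def2-SVP//B3LYP-D3(BJ)/def2-SVP raises the barrier, counted from the reactant at its lowest located minimum, by 3.5 kcal/mol; both barriers are in electronic energy in the gas phase.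

On to the heights themselves, starting from the level of the geometry. In the calculation the step has to clear a barrier of 27.0 kcal/mol above the reactant at its lowest located minimum, in electronic energy at B3LYP-D3(BJ)/def2-SVP in the gas phase. Next on the list stands a barrier of 35.9 kcal/mol above the reactant at its lowest located minimum, in electronic energy at M06-2X/6-31G(d)//B3LYP-D3(BJ)/def2-SVP in the gas phase. The remaining figure is a barrier of 30.5 kcal/mol above the reactant at its lowest located minimum, in electronic energy at PBE0-D3(BJ)/def2-SVP//B3LYP-D3(BJ)/def2-SVP in the gas phase.

What about the other end of the path, the product set against the reactant? The calculation gives a -6.9 kcal/mol reaction energy between the reactant and the product, each at its lowest located minimum, in electronic energy at B3LYP-D3(BJ)/def2-SVP in the gas phase. Beside it stands a -4.3 kcal/mol reaction energy between the reactant and the product, each at its lowest located minimum, in electronic energy at M06-2X/6-31G(d)//B3LYP-D3(BJ)/def2-SVP in the gas phase. Then comes a -7.3 kcal/mol reaction energy between the reactant and the product, each at its lowest located minimum, in electronic energy at PBE0-D3(BJ)/def2-SVP//B3LYP-D3(BJ)/def2-SVP in the gas phase.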